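Bonds form and break at a copper centre in the step drawn here: `CN1[C@H]2CC[C@@H]1CN(c1cc[c:2]([I:4])nn1)CC2.[Cu:3]<-1([N:1]2CCCC2=O)<-[n]2ccc(cc2-c2[n]1ccc(c2)C(C)(C)C)C(C)(C)C>>[Cu:3]<-1([I:4])(<-[n]2c(-c3[n]1ccc(c3)C(C)(C)C)cc(cc2)C(C)(C)C)([c:2]1nnc(cc1)N1C[C@@H]2N([C@@H](CC2)CC1)C)[N:1]1C(=O)CCC1`
As drawn, Cu3-C2 and Cu3-I4 form while C2-I4 breaks.
What happens here is the cleavage of an aryl-halogen bond at a neutral copper complex, an oxidative addition.
The iodine I4 sits on C2 of a pyridazine ring, and another carbon of that ring carries a bridged bicyclic diamine through one of its ring nitrogens, with a methyl group on the bridging nitrogen.
Arrows in the drawing mark ligands that give both electrons of the bond.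
Both pyridine nitrogens of the chelate ring are drawn in this way, while the ring nitrogen N1 of the lactam is joined to Cu3 by an ordinary bond.
Energies and geometries were computed with a neural network potential, OrbMol v2.
Which ligands sit on the metal before the step begins? At the start Cu3 holds di-tert-butylbipyridine and a deprotonated pyrrolidinone.
In what relation do the drawn partners stand? At the start the two drawn molecules make up one complex.
Does the carbon bearing iodine already touch the metal? At the start the aryl halide lies beside the complex and is not bound to Cu3, so the barrier holds its whole approach.
Which spin state applies to this copper centre? The complex was taken as a singlet throughout.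
In the end complex, Cu3 carries the pyridazine ring through C2, the iodine I4, the lactam nitrogen N1 and both pyridine nitrogens, and the bicyclic diamine stays unchanged on the far side of the pyridazine ring.
How far has I4 travelled from C2 towards the metal at each point? C2-I4 reads 2.43 Å at the transition state, against 2.10 Å in the first minimum and 3.06 Å in the second minimum.
Cu3-I4 is 2.50 Å both at the saddle point and in the second minimum.
How firmly is the new aryl carbon held? At the saddle point Cu3-C2 is 2.03 Å, in the second minimum 1.89 Å.
Does the lactam nitrogen stay on Cu3 during the passage? Cu3-N1 is 2.00 Å at the transition state and 1.91 Å in the second minimum.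
What happens to the angles around the copper centre? The angle C2-Cu3-I4 moves from 64° in the transition structure to 87° in the second minimum.
The angle N1-Cu3-C2 is 96° in the transition state and 82° in the second minimum.
What does the whole step cost in energy?
OrbMol v2 imitates ωB97M-V/def2-TZVPD, and a small network trained at that level on similar steps corrected the electronic energies.
The electronic energies hold no zero-point energy.
The zero is the starting minimum, in gas-phase electronic energy.
This step carries an activation barrier of 27.8 kcal/mol.
The barrier is counted from one arrangement and conformer of the partners, and a lower one may exist.
The end lies 19.2 kcal/mol above the start.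
The end complex has an activation barrier of 8.6 kcal/mol for the way back.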